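`[H]/N=[C:7](/C)[O:1][C:9](=C)[OH:2]`

On the carbon C7 of the reactant sit a methyl group, a doubly bonded nitrogen with one hydrogen, and the bridging oxygen O1; on C9 sit O1, the hydroxyl oxygen O2 and a doubly bonded methylene end, as drawn in `[H]/N=[C:7](/C)[O:1][C:9](=C)[OH:2]>>[H]/N=[C:7](/C)[OH:2].C=[C:9]=[O:1]`. The class of this step gathers steps that start from one molecule, drawn from two public data sets and recomputed at one level, in each of which, as here, a carbon-oxygen bond forms, two carbon-oxygen bonds break and a carbon-oxygen single bond becomes a double bond. Membership goes by the changing bonds and by which of them share an atom, not by what else the molecule bears; the largest member has 10 non-hydrogen atoms. The reactant is a single open-chain molecule: O1 links the carbon of an imine unit to the carbon of an enol unit. At C7, C7-O2 forms and C7-O1 breaks. At C9, C9-O2 breaks and C9-O1 rises to a double bond. Each of the atoms C7, O1, C9 and O2 stands in two of these four changes, and at the saddle point the reacting atoms form a ring of four atoms whose sides are the four changing bonds. One molecule gives two products. In the imidic acid `[H]/N=[C:7](/C)[OH:2]` the new bond is C7-O2, and C7 now bears the hydroxyl oxygen O2 where it bore O1. In the ketene `C=[C:9]=[O:1]` the new double bond is C9-O1, and C9, now free of any hydroxyl group, bears double bonds to O1 and to the methylene carbon. In this class one molecule passes through the saddle point; its barriers here are measured from the minimum at the reactant end of the path, at B3LYP-D3(BJ)/def2-SVP, on that level's own geometries and harmonic frequencies, the gas ideal at 1 atm, 298.15 K. Zero-point energy, thermal enthalpy and entropy all change on the way up; the first two changes, and minus the temperature times the third, make the electronic barrier a free energy of activation. In electronic energy the barrier is 51.8 kcal/mol, in free energy 49.1 kcal/mol: this step's correction comes to -2.7 kcal/mol. 110 steps of the class are counted: their median correction is -2.1 kcal/mol, and four of five run from -3.4 kcal/mol to -0.9 kcal/mol; this step's correction lies inside that range. The rule to carry over: electronic barrier less 2.1 kcal/mol gives the barrier in free energy, within 1.3 kcal/mol for at least four in five counted steps. Applied here the rule yields 49.7 kcal/mol, the calculation 49.1 kcal/mol; that leaves 0.6 kcal/mol, which is inside the margin.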